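`Nc1nc(N)c2nc(CC[C:1](c3ccccc3)=[O:3])ccc2n1.[RuH:5]<-1<-2<-3<-4<-56(<-[cH]7[c]1(C)[cH]2[c]5([cH]3[c]47C)C)<-[NH2:4]CC[N]6S(C)(=O)=O`

What stays the same on both sides of the step is the ring ligand on Ru5, the ethane bridge of its chelate, the methanesulfonyl group on the sulfonylated nitrogen, the phenyl group on C1 and the chain ending in a fused diamino heterocycle. The step reads `Nc1nc(N)c2nc(CC[C:1](c3ccccc3)=[O:3])ccc2n1.[RuH:5]<-1<-2<-3<-4<-56(<-[cH]7[c]1(C)[cH]2[c]5([cH]3[c]47C)C)<-[NH2:4]CC[N]6S(C)(=O)=O>>Nc1nc(N)c2nc(CC[C@H:1](c3ccccc3)[OH:3])ccc2n1.[Ru:5]1<-2<-3<-4<-5<-6(<-[c]7(C)[cH]2[c]6([cH]3[c]5(C)[cH]74)C)[N](S(C)(=O)=O)CC[NH:4]1`. The step is the reduction of a carbonyl group by a ruthenium hydride and the amine bound beside it. At the start Ru5 carries mesitylene and a mesylated ethylenediamine. Ru5 also carries the hydride H5, and N4, bonded to Ru5, carries H4. As drawn, C1-H5 and O3-H4 form while Ru5-H5 and N4-H4 break. OrbMol v2 (a neural network potential) produced both energies and geometries. The two drawn molecules make up a single complex at the start and at the end. The aromatic ring on C1 points away from the ring ligand of Ru5, and the opposite arrangement was not computed.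

The forecaster had the structures, the type of step, the method and a remark on the start, but no number. The forecaster reasoned that the electron-rich mesitylene, with its methyl groups, made the metal a better donor and pushed out the hydride, while the methanesulfonyl group pulled density from its neighbouring nitrogen, made the proton on N4 more acidic and, through that nitrogen's lone pair, stabilised the unsaturated metal product. It judged C1 still reasonably electrophilic, at a little cost for the lost conjugation with phenyl, and it assigned the chain with its heterocycle mainly dispersion or secondary contacts. It also reasoned that the aryl ring gave up a favourable edge-to-face contact with mesitylene, which it expected to add a little to the barrier. Counting from a hydrogen-bonded start, with O3 already engaged by H4, it expected a modest barrier. It pictured an asynchronous saddle point, with the hydride moving first and the proton lagging, as O3 turned strongly basic only once C1-H5 was well formed, and it expected Ru5-H5 to be stretched only modestly. It judged the overall balance nearly even, with the hydrogen bond kept between alcohol and amide helping and the lost conjugation hurting, and it predicted a slightly uphill step.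

The energies come first in the answer. OrbMol v2 approximates ωB97M-V/def2-TZVPD, and a small network taught at this level on similar steps corrected its electronic energies. Electronic energies hold no zero-point energy, while a hydrogen moves in this step. The zero is the starting form, in gas-phase electronic energy. The calculation gives a climb of 18.8 kcal/mol to the saddle point and an activation barrier of 9.7 kcal/mol for the way back. Only one starting arrangement and conformer of the partners was followed. The guess for the barrier, 10.0 kcal/mol, was 8.8 kcal/mol too low. Counted from the start, the final form is 9.1 kcal/mol higher. The guess for end minus start, 3.0 kcal/mol, came out 6.1 kcal/mol too low.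

The geometry of the moving hydrogens comes next. At the transition state the hydride lies nearer to carbon than to the metal but still bridges both, and the proton is on the move. At the saddle point C1-H5 comes to 1.22 Å; for C1-H5 in the transition structure the guess stood at 1.50 Å, 0.28 Å too long. Ru5-H5 is 1.92 Å at the saddle point; the guess of 1.73 Å for Ru5-H5 at the transition state ended up 0.19 Å too short. The proton's partners follow. O3-H4 is 1.37 Å in the transition structure, and at the transition state N4-H4 reads 1.15 Å. The frame and the angles complete the picture. At the saddle point O3-C1 stands at 1.33 Å, and Ru5-N4 is 2.09 Å in the transition structure. The angle Ru5-H5-C1 measures 154° in the transition state, and at the transition state the angle N4-H4-O3 comes to 167°. No bond lengths are given for the start and the end, as too few were checked. The path runs through to the alcohol, and it is less sure that no ion pair, with the hydride alone moved, lies on the way behind a saddle point of its own.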